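Look first at what sits on the reacting atoms. In `Fc1ccc([C:6]#[N+:4][O-:3])cc1` the carbon C6 carries a fluorophenyl ring, with the fluorine at the opposite end of that ring, and the chain runs on through N4 to the formally negative O3. In `C/[CH:1]=[CH:8]/Br` the carbon C1 bears a methyl group and C8 bears bromine, on opposite sides of the double bond. Which bonds have to be made? C6-C8 forms and O3-C1 forms, and the product `C[C@@H:1]1[O:3][N:4]=[C:6](c2ccc(F)cc2)[C@H:8]1Br` holds a ring of five atoms.

How high would you put the climb with no computer at hand? The forecaster reasoned that nitrile oxides add to simple alkenes over a small barrier. It expected the two substituents on the alkene to push that barrier up slightly, and it expected the meeting of the aryl group with bromine at the new carbon-carbon bond to do the same. The reaction energy should be strongly negative, the forecaster argued, because two pi bonds become two sigma bonds. It also thought that the dipole would give up some conjugation with its aryl group, which should trim the energy released.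

Now you need a convention: what follows is electronic energy at ωB97M-V/def2-TZVP on geometries from B3LYP-D3(BJ)/def2-SVP in the gas phase wherever nothing else is named, with each barrier counted from the separated molecules. For this saddle point the calculation gives a barrier in electronic energy above the separated molecules at ωB97M-V/def2-TZVP//B3LYP-D3(BJ)/def2-SVP in the gas phase that comes to 14.3 kcal/mol. The blind forecast of 13.0 kcal/mol for the barrier in electronic energy above the separated molecules at ωB97M-V/def2-TZVP//B3LYP-D3(BJ)/def2-SVP in the gas phase lies 1.3 kcal/mol under the calculated value and counts as a hit. On the energy of the whole step, the blind forecast of -42.0 kcal/mol for the reaction energy in electronic energy between the separate, relaxed molecules of the two sides at ωB97M-V/def2-TZVP//B3LYP-D3(BJ)/def2-SVP in the gas phase lies 9.5 kcal/mol over the calculated value.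

Is that one number the barrier? It is one of several. Zero-point energy is the vibrational energy that a molecule keeps even in its ground state. Adding it, going from electronic energy to electronic energy with zero-point energy at B3LYP-D3(BJ)/def2-SVP in the gas phase moves the barrier, counted from the separated molecules, by 0.7 kcal/mol, which counts as about the same. Going from electronic energy to enthalpy at B3LYP-D3(BJ)/def2-SVP in the gas phase moves the barrier, counted from the separated molecules, by 0.3 kcal/mol, which counts as about the same. Then comes free energy, where you find a barrier in free energy (harmonic, 1 atm) above the separated molecules at ωB97M-V/def2-TZVP//B3LYP-D3(BJ)/def2-SVP in the gas phase that comes to 27.2 kcal/mol. Treat the low modes differently and you read a barrier in free energy (low modes after Grimme, 1 atm) above the separated molecules at ωB97M-V/def2-TZVP//B3LYP-D3(BJ)/def2-SVP in the gas phase that comes to 28.0 kcal/mol. Change the standard state as well and you have a barrier in free energy (low modes after Grimme, 1 M) above the separated molecules at ωB97M-V/def2-TZVP//B3LYP-D3(BJ)/def2-SVP in the gas phase that comes to 26.2 kcal/mol.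

And from where do you count? The two partners form a complex, and that gives you a second zero, with a barrier in electronic energy above the complex of the two partners at ωB97M-V/def2-TZVP//B3LYP-D3(BJ)/def2-SVP in the gas phase that comes to 19.6 kcal/mol. At the level of the geometries, counted from the complex of the two partners the barrier in electronic energy at B3LYP-D3(BJ)/def2-SVP in the gas phase is 7.4 kcal/mol higher than counted from the separated molecules. The depth of the complex is no sharp number here: in a double-zeta basis close partners borrow each other's basis functions, and that lowers both the complex and the transition state by a few kcal/mol against the separated molecules.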